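Let us begin with what is drawn on the board. The reaction we take is `CO/[CH:3]=[CH:4]\[CH:1]=[CH2:6].FC(F)[CH:5]=[O:8]>>CO[C@@H:3]1[CH:4]=[CH:1][CH2:6][C@H:5](C(F)F)[O:8]1`. The diene `[CH2:6]=[CH:1]/[CH:4]=[CH:3]\OC` carries a methoxy group on C3, and its other end, C6, is a bare methylene. The aldehyde `[O:8]=[CH:5]C(F)F` offers C5 and O8, with the difluoromethyl group sitting directly on C5. The other aldehyde, `[O:8]=[CH:5]c1ncco1`, has an oxazol-2-yl group on that same C5, and the diene stays as it was. We see C6-C5 and C3-O8 as the two new bonds, and the transition state in each member is exo, with the reacting atoms in a ring of six. The group we vary stands on an atom that gains a bond.

What would we say from these structures alone? The forecaster reasoned that the barrier would depend mainly on how electrophilic C5 would be. The forecaster thought that the difluoromethyl group would pull electron density from C5 through the bonds, with no conjugation to give up. The forecaster judged the oxazol-2-yl ring to be electron-poor as well. It reasoned that this ring would be conjugated with the carbonyl, and that part of this conjugation would be sacrificed as C5 rehybridizes. The forecaster expected the difluoromethyl member to have the lower barrier, and it guessed a definite size for the gap.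

Here the level is ωB97M-V/def2-TZVP//B3LYP-D3(BJ)/def2-SVP in the gas phase, energies are told in electronic energy and a barrier is measured from the separated molecules, save where something else is named. The blind forecast that the difluoromethyl member would have the lower barrier holds: the barrier in electronic energy above the separated molecules at ωB97M-V/def2-TZVP//B3LYP-D3(BJ)/def2-SVP in the gas phase for the difluoromethyl member, 15.2 kcal/mol, is lower than that for the oxazol-2-yl member, 18.1 kcal/mol. On the size of that gap, the blind forecast of 3.0 kcal/mol for the gap by which the difluoromethyl member would lie below the other, both barriers taken in electronic energy above the separated molecules at ωB97M-V/def2-TZVP//B3LYP-D3(BJ)/def2-SVP in the gas phase, came out 0.1 kcal/mol too large, which counts as a hit. Across the pair, the barrier in electronic energy above the separated molecules at ωB97M-V/def2-TZVP//B3LYP-D3(BJ)/def2-SVP in the gas phase of the oxazol-2-yl member lies 2.9 kcal/mol above that of the difluoromethyl member.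

Where does each step end? Each product holds the new ring with its group still on C5. The reaction energy in electronic energy between the separate, relaxed molecules of the two sides at ωB97M-V/def2-TZVP//B3LYP-D3(BJ)/def2-SVP in the gas phase for the difluoromethyl member, -39.4 kcal/mol, is lower than that for the oxazol-2-yl member, -33.8 kcal/mol.

Now we go back to the saddle points themselves. The bond orders are of Wiberg's kind, in the IAO basis, at B3LYP-D3(BJ)/def2-SVP. In the calculation, the transition state is early in both members. The group we changed stands on C5, and the next bond to ask about is C6-C5. In the optimised structures, C6-C5 at the transition state of the difluoromethyl member, 2.04 Å, is shorter than that bond at the transition state of the oxazol-2-yl member, 2.08 Å. Turning from length to bond order, the share of its change in bond order that C6-C5 has made at the transition state of the difluoromethyl member, 47%, and that at the transition state of the oxazol-2-yl member, 47%, are about the same.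

Then we go over to C3-O8, the bond that closes at the oxygen. The share of its change in bond order that C3-O8 has made at the transition state of the oxazol-2-yl member, 33%, is larger than that at the transition state of the difluoromethyl member, 26%. At the transition state of the difluoromethyl member, C3-O8 is less advanced than C6-C5. As a length, C3-O8 at the transition state of the difluoromethyl member, 2.15 Å, is longer than that bond at the transition state of the oxazol-2-yl member, 2.04 Å.

How does the barrier go with the C3-O8 distance at the transition state in this pair?

In this pair the lower barrier in electronic energy above the separated molecules at ωB97M-V/def2-TZVP//B3LYP-D3(BJ)/def2-SVP in the gas phase goes with the longer C3-O8 distance at the transition state.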